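A: The forecaster thought of a thermal hydrogen shift across a conjugated diene as soon as it saw the two structures.

B: Which structures, and what moves?

A: The reactant is `[CH2:7]=[C:2](/[C:6](Cl)=[CH:5]\[CH3:9])[Si](C)(C)C` and the product is `[CH2:9]=[CH:5]/[C:6](Cl)=[C:2](\[CH3:7])[Si](C)(C)C`. In the reactant, C7 is a methylene end doubly bonded to C2, which bears the trimethylsilyl group. C2 is joined to C6, which bears the chlorine, and C6 is doubly bonded to C5, which carries the methyl carbon C9.

B: And the bonds?

A: The H9-C9 bond breaks and the new H9-C7 bond forms. C9-C5 rises to a double bond, and so does C6-C2. C5-C6 drops to a single bond, and so does C2-C7.

B: What did the forecaster make of the height of that step?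

A: The forecaster reasoned that the hydrogen must pass through a pericyclic array with its breaking and forming bonds both stretched. It concluded that the intrinsic cost of the shift should stand.

B: Would the substituents help?

A: The forecaster judged the silyl group and the chlorine to be spectators. It expected the silyl group on C2 to stabilise negative charge at the terminus only weakly, and it expected neither group to open a polar or radical alternative.

B: And the saddle point itself?

A: The forecaster argued that two carbon ends of similar character should give a nearly symmetric transition state. It expected the hydrogen to sit roughly midway, with the forming bond to C7 a shade longer than the breaking bond to C9. It guessed that the transition state would be central.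

B: Then to the energy. What does an energy mean here?

A: Unless something else is named, an energy here is an electronic energy with zero-point energy at ωB97M-V/def2-TZVP on geometries from B3LYP-D3(BJ)/def2-SVP in the gas phase, and a barrier is counted from the minimum at the reactant end of the path.

B: How high is the step?

A: The calculation gives a 35.8 kcal/mol barrier in electronic energy with zero-point energy above the minimum at the reactant end of the path at ωB97M-V/def2-TZVP//B3LYP-D3(BJ)/def2-SVP in the gas phase. The blind forecast of 34.0 kcal/mol for the barrier in electronic energy with zero-point energy above the minimum at the reactant end of the path at ωB97M-V/def2-TZVP//B3LYP-D3(BJ)/def2-SVP in the gas phase lies 1.8 kcal/mol under the calculated value and counts as a hit.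

B: And the two ends of the path, set against each other?

A: Next comes a reaction energy in electronic energy with zero-point energy between the minima at the two ends of the path at ωB97M-V/def2-TZVP//B3LYP-D3(BJ)/def2-SVP in the gas phase that comes to 2.2 kcal/mol.

B: What lies between those ends?

A: The path has a single stage.

B: Now the hydrogen. What are its bonds at the two ends?

A: The optimised structures have H9-C9 at 1.10 Å at the reactant end of the path and H9-C7 at 1.10 Å at the product end of the path.

B: And at the saddle point, on the forming side?

A: The optimised saddle point has H9-C7 at 1.42 Å at the transition state. The forecast of 1.45 Å for H9-C7 is 0.03 Å longer than the calculated value and counts as a hit.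

B: The other side?

A: Here the computed structure has H9-C9 at 1.43 Å. The forecast of 1.40 Å for H9-C9 is 0.03 Å shorter than the calculated value and counts as a hit.

B: That is geometry. What of the bonding?

A: For the bonding, the charges are IAO charges and the bond orders are of Wiberg's kind, in the IAO basis, at B3LYP-D3(BJ)/def2-SVP.

B: Start with the two bonds to hydrogen.

A: In the calculation they have an H9-C7 bond order of 0.47 at the transition state and an H9-C9 bond order of 0.46.

B: And the carbon frame?

A: The frame shows a C9-C5 bond order of 1.38 and a C6-C2 bond order of 1.41. Beside them stand a C5-C6 bond order of 1.44 and a C2-C7 bond order of 1.36.

B: Put the hydrogen transfer as progress.

A: H9-C7 stands at 49% of its change in bond order, and H9-C9 stands at 52% of its change in bond order. The two forming and breaking bonds have made 51% of their change in bond order on average, with a synchronicity of 0.97 at the transition state.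

B: What, then, is the look of the transition state?

A: The blind forecast that the transition state would be central holds: the transition state is central.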